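Read from `C[C:3](=[O:6])[SiH2:1]c1ccc(F)cc1>>C[C:3][O:6][SiH2:1]c1ccc(F)cc1`, Si1-O6 forms and Si1-C3 breaks. As drawn, from left to right, this step is a 1,2-shift of silicon from carbon to oxygen in an acylsilane.

What stands on the left? One neutral molecule, the acylsilane. C3 is a carbonyl carbon: it carries a methyl group, is double-bonded to O6 and is bonded to Si1. The silicon atom Si1 carries two hydrogens and a phenyl ring with fluorine para to the silicon.

What stands on the right? Again one neutral molecule, this time a carbene. As drawn, C3 has two bonds, one to the methyl carbon and one to O6, and it carries no hydrogen. O6 now bridges C3 and Si1, and the silicon with its hydrogens and its ring is attached to the oxygen.

What happens to the bond between C3 and O6? C3-O6 drops to a single bond.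

What does each reacting atom hold on the two sides? Counted by drawn bond order, C3 holds four on the left and two on the right. O6 holds two on each side, and Si1 holds four on each side. No atom in either drawing carries a formal charge.

A single level serves throughout, B3LYP-D3(BJ)/def2-SVP in the gas phase, for geometries and harmonic frequencies too; each reaction energy is the difference between the reactant and the product, each at its lowest located minimum: what the product side has, less what the reactant side has; in this class one molecule becomes another. The electronic reaction energy of this step, 32.6 kcal/mol, becomes 31.9 kcal/mol with zero-point energy: the correction amounts to -0.7 kcal/mol. Every vibration keeps some energy even at absolute zero, its zero-point energy; the number of molecules stays the same, so no free motion is traded for vibration: the correction comes from vibrations that have grown stiffer or softer. Leaving the class aside and counting all 14,077 computed steps in which one molecule becomes another, none larger than 26 non-hydrogen atoms, 0.0 kcal/mol is the median correction, and from -0.9 kcal/mol to +1.8 kcal/mol lie four in five; for any such step of a class not counted here the electronic reaction energy stands as the estimate; margin 1.8 kcal/mol. For the 105 steps counted in this class alone the correction has a median of -0.7 kcal/mol and spans -0.9 kcal/mol to -0.3 kcal/mol in four cases of five; the step told here stands inside that range. The finer rule puts the reaction energy with zero-point energy of a further step of the class at its electronic reaction energy less 0.7 kcal/mol, margin 0.4 kcal/mol, as far as that range reaches from the median; the margins told here describe the correction's spread, not the reaction energy's accuracy. Worked on this step, the rule by the count of molecules keeps 32.6 kcal/mol; computed: 31.9 kcal/mol; 0.7 kcal/mol apart, inside the count's margin of 1.8 kcal/mol. The class's rule on this step: 32.6 kcal/mol less 0.7 kcal/mol gives 31.9 kcal/mol, which is the computed value to the tenth; the nearer estimate is the class's.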